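`FC(F)(F)[C:9]#[N+:7][S-:1].CC[C:6](C1CC1)=[O:5]`

On C9 of `FC(F)(F)[C:9]#[N+:7][S-:1]` sits a trifluoromethyl group, and the other neighbour of C9 is N7, joined to it by a triple bond. N7 carries a formal positive charge and is bonded to the terminal sulfur S1, which carries a formal negative charge and bears no other group. In `CC[C:6](C1CC1)=[O:5]`, C6 is a carbonyl carbon with an ethyl group and a cyclopropyl group as its two substituents, and O5 is the carbonyl oxygen, attached to C6 alone. The reaction as drawn is `FC(F)(F)[C:9]#[N+:7][S-:1].CC[C:6](C1CC1)=[O:5]>>CC[C@:6]1(C2CC2)[S:1][N:7]=[C:9](C(F)(F)F)[O:5]1`. The step drawn here, read from left to right, is a 1,3-dipolar cycloaddition of a nitrile sulfide to a carbonyl group.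

The two ends of the three-atom chain S1, N7, C9 are joined to the two atoms of the carbonyl group: S1 goes to C6, and C9 goes to O5. Two bonds form, S1-C6 and C9-O5. No bond breaks outright, and the ethyl and cyclopropyl groups stay attached to C6 as drawn. The trifluoromethyl group likewise stays on C9. C9-N7 drops to a double bond, and O5-C6 drops to a single bond. What is new in `CC[C@@:6]1(C2CC2)[O:5][C:9](C(F)(F)F)=[N:7][S:1]1` is a five-membered ring of C6, S1, N7, C9 and O5, with the formal charges of N7 and S1 gone. C6 now bears four different groups, ethyl, cyclopropyl, S1 and O5, and is a stereocentre, drawn in one configuration.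

On geometries from B3LYP-D3(BJ)/def2-SVP throughout: electronic energies in the gas phase, with barriers from the separated molecules. This step's barrier is 3.7 kcal/mol at B3LYP-D3(BJ)/def2-SVP and 7.1 kcal/mol at B3LYP-D3(BJ)/def2-TZVP: it moves by +3.4 kcal/mol. The class's own record, 35 steps computed alike: a median move of +3.3 kcal/mol, eight of ten from +2.2 kcal/mol to +4.2 kcal/mol: this step lies inside that span. A next step of this class computed alike: its barrier at B3LYP-D3(BJ)/def2-SVP plus the class's median, give or take 1.1 kcal/mol, is what to expect at B3LYP-D3(BJ)/def2-TZVP: it held in eight of ten or more of these steps. For this step too the sum came within the allowance: 7.0 kcal/mol, 0.1 kcal/mol from its barrier at B3LYP-D3(BJ)/def2-TZVP; with nothing added the two barriers lie 3.4 kcal/mol apart; this step is itself among the 35 steps counted.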